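`CCC[C:4]1([C:7](=O)[N-:1][Br:6])CCC1`

C4-N1 has to form, and C4-C7 and N1-Br6 have to break, in `CCC[C:4]1([C:7](=O)[N-:1][Br:6])CCC1>>CCC[C:4]1([N:1]=[C:7]=O)CCC1.[Br-:6]`. As drawn, from left to right, this step is a Hofmann rearrangement of an N-haloamide anion to an isocyanate and a halide ion. The reactant holds a four-membered carbon ring and a propyl chain. Both groups are bound to C4, which also carries the carbonyl carbon C7. N1 sits between C7 and Br6 and bears the formal negative charge. In the product C4 is bound to N1, so C4 has to shift from one neighbour to the other, taking the ring and the chain with it. C7 keeps its oxygen, and C7-N1 rises to a double bond. Bromine ends up as a free bromide ion.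

Several questions stay open. Does bromine depart from N1 while C4 is still bound to C7, or does the shift of C4 set in first? How far has each bond travelled at the saddle point? Where does the negative charge go?

The geometry comes first: the reactant has C4-C7 measuring 1.54 Å at the reactant end of the path and N1-Br6 measuring 1.96 Å. The optimised saddle point has C4-N1 at 2.16 Å and C4-C7 at 1.75 Å and N1-Br6 at 2.55 Å at the transition state. The product has C4-N1 measuring 1.44 Å at the product end of the path.

For the progress of each bond, bond orders are Wiberg bond orders in the IAO basis and charges are IAO charges, at B3LYP-D3(BJ)/ma-def2-SVP (with p functions on hydrogen). C4-N1 has made 22% of its change in bond order at the transition state, C4-C7 has made 40% of its change in bond order, and N1-Br6 has made 64% of its change in bond order. N1-Br6 is further along than C4-C7 at the transition state. The bond between the carbonyl carbon and nitrogen shows a bond order of 1.78 for C7-N1 at the transition state. As for the sequence, along the path N1-Br6 changes before C4-N1, and along the path C4-N1 lags behind C4-C7.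

The charge on the departing atom runs from -0.12 e on Br6 at the reactant end of the path to -0.70 e on Br6 at the transition state. The nitrogen runs from -0.57 e on N1 at the reactant end of the path to -0.37 e on N1 at the transition state.

Is this one event or several, and where on the path does the saddle point lie? Along the path the bonds change in one stage, and the transition state is central, with a synchronicity of 0.73 at the transition state.

How high is the climb, and where does the step end? In what follows, energies are given in free energy (harmonic, 1 M) at ωB97M-V/def2-TZVP//B3LYP-D3(BJ)/ma-def2-SVP (with p functions on hydrogen) in a conductor-like polarizable continuum model of water and a barrier is counted from the reactant at its lowest located minimum, unless something else is named; the geometries were optimised in that medium too. The calculation gives a barrier that comes to 15.5 kcal/mol above the reactant at its lowest located minimum, in free energy (harmonic, 1 M) at ωB97M-V/def2-TZVP//B3LYP-D3(BJ)/ma-def2-SVP (with p functions on hydrogen) in a conductor-like polarizable continuum model of water. The step ends with a reaction energy that comes to -48.0 kcal/mol between the separate, relaxed molecules of the two sides, in free energy (harmonic, 1 M) at ωB97M-V/def2-TZVP//B3LYP-D3(BJ)/ma-def2-SVP (with p functions on hydrogen) in a conductor-like polarizable continuum model of water.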